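Same two starting materials, two possible rings. On one side stands `Cl[C:9]#[N+:1][N-:3]c1ccccc1`, a three-atom chain running C9, N1, N3, with chlorine on C9 and a phenyl ring on N3. On the other side stands `COC(=O)[CH:8]=[CH2:2]`, an alkene whose C8 carries the methyl ester group and whose C2 is a methylene end. Both ends of the chain, C9 and N3, have to find a partner on the alkene, and the alkene offers exactly two carbons. That leaves two ways to pair them up, and for anyone making these compounds the choice settles where the ester ends up on the ring.

One pairing puts C9 on the ester-bearing carbon and N3 on the methylene end: `Cl[C:9]#[N+:1][N-:3]c1ccccc1.COC(=O)[CH:8]=[CH2:2]>>COC(=O)[C@@H:8]1[C:9](Cl)=[N:1][N:3](c2ccccc2)[CH2:2]1`. Here C9-C8 forms and N3-C2 forms, and the ester sits on the ring carbon next to the carbon that holds the chlorine. This is the substituted carbon at carbon path, named for what the ester-bearing carbon gets bonded to.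

The other pairing swaps the partners: `Cl[C:9]#[N+:1][N-:3]c1ccccc1.COC(=O)[CH:8]=[CH2:2]>>COC(=O)[C@H:8]1[N:3](c2ccccc2)[N:1]=[C:9](Cl)[CH2:2]1`. Here C9-C2 forms and N3-C8 forms, and the ester-bearing carbon is bonded directly to the nitrogen that holds the phenyl ring. This is the substituted carbon at nitrogen path.

Each drawn product is a five-membered ring, and each keeps the chlorine on C9, now double-bonded to N1. C8-C2 drops to a single bond on either path. The two products are isomers that differ only in the placing of the ester and the methylene group around the ring.

Throughout, by bond order is meant the Wiberg bond order in the IAO basis, by charge the IAO charge, at B3LYP-D3(BJ)/def2-SVP. Three questions are open. How far have the new bonds come at each transition state? How high is each barrier, counted from the same pair of molecules? And what can be said about the difference between the two transition states?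

Start with the pairing that joins C9 to C8. The optimised saddle point of this path shows lengths of 2.40 Å for C9-C8 and 2.39 Å for N3-C2 at the transition state of the substituted carbon at carbon path. Has one of these two new bonds got ahead of its partner? N3-C2 and C9-C8 are about equally far along at the transition state of the substituted carbon at carbon path.

Now the swapped pairing, where C9 meets C2 and N3 meets C8. Its saddle point has lengths of 2.41 Å for C9-C2 and 2.72 Å for N3-C8 at the transition state of the substituted carbon at nitrogen path.

How close to the starting materials does each saddle point lie? The transition state is early in both paths.

Next comes what a chemist planning this reaction wants to see, the height of each barrier. A word on the footing before any energy: here the level is ωB97M-V/def2-TZVP//B3LYP-D3(BJ)/def2-SVP in the gas phase, energies are told in electronic energy and a barrier is measured from the separated molecules, save where something else is named. Setting the two barriers side by side, from the substituted carbon at carbon path to the substituted carbon at nitrogen path the barrier in electronic energy above the separated molecules at ωB97M-V/def2-TZVP//B3LYP-D3(BJ)/def2-SVP in the gas phase goes down by 3.5 kcal/mol, from 0.3 kcal/mol to -3.2 kcal/mol. The substituted carbon at nitrogen path is favoured over the substituted carbon at carbon path, of the paths computed.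

What is there to compare at the two transition states? The chain's end atoms are the ones that meet the alkene, with C9 and N3 trading partners between the paths, and their charges are the place to look. The two paths are about the same in the charge on C9 and the charge on N3, all at the transition state.

Now the products, two rings built from the same atoms. The reaction energy in electronic energy between the separate, relaxed molecules of the two sides at ωB97M-V/def2-TZVP//B3LYP-D3(BJ)/def2-SVP in the gas phase on the substituted carbon at carbon path, -73.6 kcal/mol, and that on the substituted carbon at nitrogen path, -74.6 kcal/mol, are about the same.

One further comparison of the two barriers remains, taken from the method that supplied the structures. The barrier in electronic energy above the separated molecules at B3LYP-D3(BJ)/def2-SVP in the gas phase on the substituted carbon at carbon path, -3.7 kcal/mol, is higher than that on the substituted carbon at nitrogen path, -7.8 kcal/mol.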